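In the case at hand, `CN(C)Cc1ccccc1Sc1c([c:8]c(cc1)Cl)N(C(c1ccc(cc1)F)=O)C[CH:7]=[CH2:3]>>c1(c(CN(C)C)cccc1)Sc1ccc([c:8]2c1N(C(c1ccc(cc1)F)=O)C[CH:7][CH2:3]2)Cl`, the reacting atom C8 is the radical carbon of the chlorinated aryl ring, and its two ring neighbours carry the chlorine and the amide nitrogen. The carbon bearing that nitrogen also neighbours the ring carbon bearing the thioether sulfur. The amide nitrogen holds the fluorobenzoyl group and an allyl group, whose terminal methylene carbon C3 is doubly bonded to C7. The drawing shows a closure of a six-membered ring by an aryl radical on an allyl group. The new bond C3-C8 forms, C3-C7 falls to a single bond, and the product carries its radical centre at C7.

The forecaster reasoned that an aryl radical should be very reactive. It also reasoned that trading a pi bond for a sigma bond should release much energy. From this it expected an early transition state with a long forming bond. The three-atom tether would have to curl for C3 to approach C8, and that curling should cost some energy. The forecaster judged that freezing the rotors of the tether should add to the free energy of activation.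

Numbers mean gas-phase free energy (1 atm, 298 K, low modes treated after Grimme), measured from the minimum at the start of the path. Both geometries and energies are those of OrbMol v2 (a neural network potential). The alkene of the reactant shows C3-C7 of length 1.32 Å at the path's start. The geometry of the ring closure has a C3-C8 separation of 2.38 Å at the transition state, alongside a C3-C7 distance of 1.34 Å at the saddle. The guess of 2.35 Å for C3-C8 proved 0.03 Å too short. How high is the climb? The computation shows a barrier that comes to 3.2 kcal/mol. The blind forecast of 8.0 kcal/mol for the barrier turned out 4.8 kcal/mol too high. The closed ring shows a C3-C8 separation of 1.51 Å at the product end of the path, next to a C3-C7 distance of 1.49 Å at the product end. For the energy balance of the step, the computed result is a reaction energy that comes to -39.5 kcal/mol between the path's two minima. The path started from one initial conformer. The potential approximates ωB97M-V/def2-TZVPD.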